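Two bonds have to be made in `CO[c:4]1[cH:8][cH:5]o[cH:6]1.Fc1cccc(C[CH:2]=[O:9])c1>>CO[C:4]1=[CH:8][C@@H:5]2O[C@H:6]1[O:9][C@H:2]2Cc1cccc(F)c1`: C5-C2 and C6-O9. Nothing is drawn as breaking outright. C2-O9 drops to a single bond, C8-C4 rises to a double bond, and C5-C8 and C4-C6 drop to single bonds. On the board we have the furan `COc1ccoc1` meeting the aldehyde `O=CCc1cccc(F)c1`, and we keep the furan as it is. Now we make one change, in the aldehyde alone: we swap it for `O=CCF`.

Let us see where that change sits. C2 gains a bond, and next to C2 stands a methylene carbon. That methylene carries the 3-fluorophenyl ring in one member and a fluorine atom in the other. So the change sits on the neighbour of a reacting atom, and the atoms of the furan stay as they were.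

What does this swap do to the barrier? And what does it do at the transition state? For the energies, unless something else is named, barriers are counted from the separated molecules and given in electronic energy, in the gas phase, at ωB97M-V/def2-TZVP//B3LYP-D3(BJ)/def2-SVP. Each member's transition state is the exo one; the endo paths are not compared here. In the calculation, going from the fluoro member to the 3-fluorophenyl member raises the barrier in electronic energy above the separated molecules at ωB97M-V/def2-TZVP//B3LYP-D3(BJ)/def2-SVP in the gas phase by 3.4 kcal/mol, from 20.9 kcal/mol to 24.3 kcal/mol.

Now we take the transition states, member by member. For how far each bond has come, bond orders are Wiberg bond orders in the IAO basis, at B3LYP-D3(BJ)/def2-SVP. The group stands next to C2. The bond to ask about is C5-C2, and then C6-O9 at the other end of the aldehyde. Which of the two has come further? For the aryl case on the board, C5-C2 is further along than C6-O9 at the transition state of the 3-fluorophenyl member. We put the same question to the other member, and at the transition state of the fluoro member, C6-O9 is less advanced than C5-C2.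

Let us set the two structures side by side: the two members are about the same in the C5-C2 distance, the C6-O9 distance, the mean share of their change in bond order that the two forming bonds have made and the synchronicity, all at the transition state. Where on the path does the saddle point stand? We find that the transition state is central in both members.

And where does the step end? Comparing the two products with their starting molecules, the reaction energy in electronic energy between the separate, relaxed molecules of the two sides at ωB97M-V/def2-TZVP//B3LYP-D3(BJ)/def2-SVP in the gas phase for the fluoro member, -7.5 kcal/mol, is lower than that for the 3-fluorophenyl member, -5.8 kcal/mol.

Finally we look at the barriers from the geometry optimisation itself: the barrier in electronic energy above the separated molecules at B3LYP-D3(BJ)/def2-SVP in the gas phase for the fluoro member, 18.1 kcal/mol, is lower than that for the 3-fluorophenyl member, 21.3 kcal/mol.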